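A: Start from the drawings. The hydrogen member is `C/[C:9]([C:8](=[O:3])[NH:5]C)=[CH:6]/O` and the methyl member is `C/[C:6](O)=[C:9](\C)[C:8](=[O:3])[NH:5]C`. In each, the amide nitrogen N5 sits on the carbonyl carbon C8, C8 is joined to C9, and C9 carries a methyl group and a double bond to the enol carbon C6, which bears the hydroxyl group.

B: And what has to happen?

A: N5-C6 forms and N5-C8 breaks. In the drawn products, `C[NH:5][CH:6](O)[C:9](C)=[C:8]=[O:3]` and `C[NH:5][C:6](C)(O)[C:9](C)=[C:8]=[O:3]`, C8 and C9 end as a ketene and C6 is a saturated carbon with hydroxyl and nitrogen on it. N5, C8, C9 and C6 make a ring of four atoms at the transition state, with O3 outside it.

B: So where is the one change?

A: Directly on C6, the atom that receives the new bond: hydrogen in one case, methyl in the other.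

B: What would one say from the structures alone?

A: The forecaster reasoned that a methyl group on C6 would get in the way of the approaching N5. It thought the methyl group would also push electron density into C6 and make it a poorer acceptor for the nitrogen lone pair. The forecaster argued that the more substituted alkene should be a lower-lying reactant, so that more stabilisation would have to be given up. The forecaster expected the hydrogen member to have the lower barrier, with a gap it judged not to be dramatic.

B: Conventions, please.

A: For all the energies here, the level is ωB97M-V/def2-TZVP//B3LYP-D3(BJ)/def2-SVP in the gas phase and the energies are given in electronic energy, unless something else is named; a barrier is counted from the minimum at the reactant end of the path. On the ranking of the two members, the blind forecast that the hydrogen member would have the lower barrier does not hold: the barrier in electronic energy above the minimum at the reactant end of the path at ωB97M-V/def2-TZVP//B3LYP-D3(BJ)/def2-SVP in the gas phase for the methyl member, 50.3 kcal/mol, is lower than that for the hydrogen member, 54.2 kcal/mol.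

B: And the size of the difference?

A: The blind forecast of 2.5 kcal/mol for the gap by which the hydrogen member would lie below the other, both barriers taken in electronic energy above the minimum at the reactant end of the path at ωB97M-V/def2-TZVP//B3LYP-D3(BJ)/def2-SVP in the gas phase, came out 6.4 kcal/mol too large. Going from one member to the other, the barrier in electronic energy above the minimum at the reactant end of the path at ωB97M-V/def2-TZVP//B3LYP-D3(BJ)/def2-SVP in the gas phase of the methyl member lies 3.9 kcal/mol below that of the hydrogen member.

B: Now the transition states. How are bonds and charges counted?

A: By one scheme throughout: the bond orders are of Wiberg's kind, in the IAO basis and the charges are IAO charges, at B3LYP-D3(BJ)/def2-SVP. The changed group stands on C6. The bond to ask about is N5-C6, and at the transition state of the hydrogen member, N5-C6 is further along than N5-C8.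

B: Where on the path do the saddle points lie?

A: In the calculation, the transition state is early in both members.

B: The charge on the substituted carbon?

A: There the members part: the charge on C6 at the transition state of the hydrogen member, 0.23 e, is more negative than that at the transition state of the methyl member, 0.38 e.

B: And the rest of the ring?

A: On those quantities, the two members are about the same in the mean share of their change in bond order that the two forming and breaking bonds have made, the charge on C8, the charge on N5 and the synchronicity, all at the transition state.

B: Where does each step end?

A: At the product end, the reaction energy in electronic energy between the minima at the two ends of the path at ωB97M-V/def2-TZVP//B3LYP-D3(BJ)/def2-SVP in the gas phase for the hydrogen member, 24.5 kcal/mol, and that for the methyl member, 24.0 kcal/mol, are about the same.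

B: Do the barriers look the same at the level of the geometries?

A: There the hydrogen member has a barrier of 54.2 kcal/mol in electronic energy above the minimum at the reactant end of the path at B3LYP-D3(BJ)/def2-SVP in the gas phase for the hydrogen member. The methyl member shows a barrier of 50.6 kcal/mol in electronic energy above the minimum at the reactant end of the path at B3LYP-D3(BJ)/def2-SVP in the gas phase for the methyl member.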